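`CC(C)(C)/[C:7](=[CH:5]/[O:8][C:2](C)=O)[C:9](C)=[O:4]>>CC(C)(C)/[C:7]([CH:5]=[O:8])=[C:9](\C)[O:4][C:2](C)=O`

`C[C:2](=O)[O:8]/[CH:5]=[C:7](/CC#N)[C:9](C)=[O:4]>>C[C:2](=O)[O:4]/[C:9](C)=[C:7](/CC#N)[CH:5]=[O:8]`

One class holds both reactions shown: taken from left to right as drawn, either one is a 1,5-shift of an acyl group between the two oxygens of an enol ester of a 1,3-dicarbonyl compound.

The single change between the two structures is the group on C7: the tert-butyl member carries a tert-butyl group there, the cyanomethyl member a cyanomethyl group. On the left-hand side of each reaction stands an enol ester: the acetyl carbon C2 is bonded to O8, O8 to the alkene carbon C5, and C7 bears the ketone carbon C9 with its oxygen O4. On the right-hand side stands the isomeric enol ester: C2 is bonded to O4, and C5 with O8 forms an aldehyde group. In both reactions O4-C2 forms and O8-C2 is lost. C5-O8 rises to a double bond and C9-C7 rises to a double bond, while O4-C9 drops to a single bond and C7-C5 drops to a single bond. The varied group stands directly on C7, an atom whose bonds change, on both sides of both reactions. C7 lies next to C5 and C9, and two bonds from each of the oxygens O4 and O8. In the tert-butyl member a quaternary carbon is the atom joined to C7; in the cyanomethyl member a methylene carbon is, and the cyano group lies one atom beyond it.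

Two reaction energies within 1.0 kcal/mol of each other are too close to call; otherwise the more negative one is named as the lower; reactants and products keep their gas-phase structures, and the solvent model is applied to these in a single-point calculation; what is compared throughout is the electronic reaction energy at B3LYP-D3(BJ)/def2-SVP; for both members the reaction energy is taken between the reactant and the product, each at its lowest located minimum, right-hand side less left-hand side.

In the gas phase, 8.1 kcal/mol is computed as the reaction energy of the tert-butyl member, 3.8 kcal/mol as that of the cyanomethyl member; the two differ by 4.3 kcal/mol, with the cyanomethyl member the lower.

In a conductor-like polarizable continuum model of acetonitrile the tert-butyl member shows a reaction energy of 7.8 kcal/mol, the cyanomethyl member one of 3.6 kcal/mol; the cyanomethyl member's reaction energy is the lower of the two, by 4.2 kcal/mol.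

The cyanomethyl member's reaction energy less the tert-butyl member's equals the energy of an exchange on paper, in which the cyanomethyl member's reaction runs forwards and the tert-butyl member's backwards.

The tert-butyl member's reaction energy shifts by -0.3 kcal/mol between the gas phase and the conductor-like model of acetonitrile; the cyanomethyl member's shifts by -0.2 kcal/mol; the difference reads -4.3 kcal/mol in the gas phase and -4.2 kcal/mol in the conductor-like model of acetonitrile and so changes by 0.1 kcal/mol.

The count for this class covers 292 pairs built from 222 reactions: the median sizes are 0.2 kcal/mol for the shift of a reaction energy and 0.3 kcal/mol for the change of a difference; in eight pairs out of ten the change stays at 0.9 kcal/mol or less; a lower member can be named in the gas phase in 76 pairs: in the conductor-like model of acetonitrile the same member is lower in 55, the other in none, and the call is too close in 21; this pair was itself counted.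

In the case of one more pair from this class, no correction is applied: the difference in the gas phase is taken over in the conductor-like model of acetonitrile, and eight times out of ten that misses by 0.9 kcal/mol or less; the lower member stays the lower in 55 of 76 pairs that can be ranked; in this class one reaction energy alone shifts no more than a difference changes: 0.2 kcal/mol against 0.3 kcal/mol in the median; the 0.9 kcal/mol reflects how the differences scatter, not how accurate the continuum model is.

Carried over unchanged, this pair's difference would be off by 0.1 kcal/mol, within the 0.9 kcal/mol allowed; the cyanomethyl member stays the lower member, in the gas phase and in the conductor-like model of acetonitrile.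

How often such an estimate holds was counted on some computed cases of the class; for further cases it may hold less often.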